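In `O=[S@@:5]1[O:1][CH2:6][CH:2]=[CH:8][C@@H:3]1c1ccoc1` a six-membered ring is drawn with S5, O1, C6, C2, C8 and C3 in sequence. Sulfur S5 carries a further oxygen outside the ring and is bonded to O1 and to C3. C3 bears the furyl group and stands next to the ring double bond C8-C2, while C6 is a methylene end between O1 and C2. The change to be followed is `O=[S@@:5]1[O:1][CH2:6][CH:2]=[CH:8][C@@H:3]1c1ccoc1>>O=[S:5]=[O:1].c1cc(/[CH:3]=[CH:8]/[CH:2]=[CH2:6])co1`. C3-S5 breaks and C6-O1 breaks, which frees sulfur dioxide from the carbon chain. In the drawn products C3-C8 rises to a double bond, C8-C2 drops to a single bond, C2-C6 rises to a double bond and O1-S5 rises to a double bond.

Four paths share this change, and all four break the same two bonds. They go by two names each: endo or exo, and E-alkene or Z-alkene. The endo E-alkene path and the exo E-alkene path deliver `C=C/C=C/c1ccoc1`, the exo Z-alkene path and the endo Z-alkene path deliver `C=C/C=C\c1ccoc1`, and each releases `O=S=O`. Two of the drawn starting structures are mirror images: `O=[S@@]1OCC=C[C@H]1c1ccoc1` is drawn for the exo E-alkene path and `O=[S@]1OCC=C[C@@H]1c1ccoc1` for the endo Z-alkene path, but either enantiomer can take either path. At each transition state the reacting atoms form a ring of six atoms.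

The forecaster pictured a boat-like transition state in which the furyl group would set the alkene geometry. It reasoned that a furyl group turned toward the inside of the boat would put the Z-alkene paths above the E-alkene paths, and that this effect would be the larger one. It expected the endo paths to lie somewhat below the exo paths for a given alkene geometry, since the lone pairs of the outer oxygen could interact with the forming diene. The forecaster judged that the endo E-alkene path would have the lowest barrier, followed by the exo E-alkene path and the endo Z-alkene path, with the exo Z-alkene path highest.

The level is ωB97M-V/def2-TZVP//B3LYP-D3(BJ)/def2-SVP in the gas phase and the energies are given in electronic energy, unless something else is named; a barrier is counted from the reactant at its lowest located minimum. The blind forecast that the barriers would rise in the order the endo E-alkene path, the exo E-alkene path, the endo Z-alkene path and the exo Z-alkene path holds: in rising order of the barrier in electronic energy above the reactant at its lowest located minimum at ωB97M-V/def2-TZVP//B3LYP-D3(BJ)/def2-SVP in the gas phase: the endo E-alkene path, 24.2 kcal/mol; the exo E-alkene path, 25.4 kcal/mol; the endo Z-alkene path, 28.4 kcal/mol; the exo Z-alkene path, 30.7 kcal/mol.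

For the two E-alkene paths, the endo E-alkene path is favoured over the exo E-alkene path, of the paths computed, and the barrier in electronic energy above the reactant at its lowest located minimum at ωB97M-V/def2-TZVP//B3LYP-D3(BJ)/def2-SVP in the gas phase of the endo E-alkene path lies 1.2 kcal/mol below that of the exo E-alkene path. Across the endo paths, the barrier in electronic energy above the reactant at its lowest located minimum at ωB97M-V/def2-TZVP//B3LYP-D3(BJ)/def2-SVP in the gas phase of the endo E-alkene path lies 4.2 kcal/mol below that of the endo Z-alkene path. The series as a whole spans a range of 6.5 kcal/mol between the lowest and the highest value of the barrier in electronic energy above the reactant at its lowest located minimum at ωB97M-V/def2-TZVP//B3LYP-D3(BJ)/def2-SVP in the gas phase in the series.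

The transition states come next. By bond order is meant the Wiberg bond order in the IAO basis, by charge the IAO charge, at B3LYP-D3(BJ)/def2-SVP. The transition state is central in all four paths. Of the two breaking bonds, take C3-S5: in rising order of the share of its change in bond order that C3-S5 has made at the transition state: the endo E-alkene path, 58%, and the endo Z-alkene path, 59%, and the exo E-alkene path, 59%, about the same; the exo Z-alkene path, 65%. The other breaking bond comes next. C6-O1 stands at 52% of its change in bond order at the transition state of the endo E-alkene path, and C6-O1 stands at 48% of its change in bond order at the transition state of the exo E-alkene path. C6-O1 stands at 49% of its change in bond order at the transition state of the exo Z-alkene path, and C6-O1 stands at 54% of its change in bond order at the transition state of the endo Z-alkene path.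

S5 stays bonded to both oxygens throughout, and its charge is the next quantity. In rising order of the charge on S5 at the transition state: the exo Z-alkene path, 1.15 e; the exo E-alkene path, 1.19 e; the endo E-alkene path, 1.22 e, and the endo Z-alkene path, 1.24 e, about the same. Does the charge on S5 go along with the barrier here? Among the four paths, in four of the five pairs that differ in both, the lower barrier in electronic energy above the reactant at its lowest located minimum at ωB97M-V/def2-TZVP//B3LYP-D3(BJ)/def2-SVP in the gas phase goes with the more positive charge on S5 at the transition state, in the other one with the less positive; in one further pair the barrier differs though that charge does not. Now the reaction energies. In rising order of the reaction energy in electronic energy between the separate, relaxed molecules of the two sides at ωB97M-V/def2-TZVP//B3LYP-D3(BJ)/def2-SVP in the gas phase: the endo E-alkene path, 5.1 kcal/mol, and the exo E-alkene path, 5.4 kcal/mol, about the same; the exo Z-alkene path, 7.9 kcal/mol, and the endo Z-alkene path, 8.2 kcal/mol, about the same. Does the reaction energy go along with the barrier here? Among the four paths, in every pair that differs in both, the lower barrier in electronic energy above the reactant at its lowest located minimum at ωB97M-V/def2-TZVP//B3LYP-D3(BJ)/def2-SVP in the gas phase goes with the lower reaction energy between the separate, relaxed molecules of the two sides; in two further pairs the barrier differs though the reaction energy does not. The two levels tried divide on the verdict. The calculation also gives a barrier on the exo E-alkene path of 17.6 kcal/mol in electronic energy above the reactant at its lowest located minimum at B3LYP-D3(BJ)/def2-SVP in the gas phase. Beside it stands a barrier on the endo E-alkene path of 18.7 kcal/mol in electronic energy above the reactant at its lowest located minimum at B3LYP-D3(BJ)/def2-SVP in the gas phase.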